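`CO[C:1]1=[C:5](Cl)[CH2:3][O:6][C:9](=O)[CH2:8]1`

The bonds to break are C8-C9 and C3-O6, and the reaction that needs it is `CO[C:1]1=[C:5](Cl)[CH2:3][O:6][C:9](=O)[CH2:8]1>>CO[C:1]([C:5](Cl)=[CH2:3])=[CH2:8].O=[C:9]=[O:6]`.

The step drawn here, read from left to right, is a retro-hetero-Diels-Alder loss of carbon dioxide from a 3,6-dihydro-2-pyranone to a diene.

On the left stands one molecule, `CO[C:1]1=[C:5](Cl)[CH2:3][O:6][C:9](=O)[CH2:8]1`, a six-membered ring with one oxygen among its members, a cyclic ester. In that ring the carbonyl carbon C9 is bonded to the ring oxygen O6 and to the methylene carbon C8. The ring oxygen O6 has the methylene carbon C3 as its other partner. The ring's carbon-carbon double bond is C1-C5. C1 carries a methoxy group and C5 carries a chlorine atom.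

On the right stand two molecules. One is the open-chain diene `[CH2:3]=[C:5](Cl)[C:1](=[CH2:8])OC`, a row of four carbons running C8, C1, C5, C3, with a methylene end at C8 and another at C3. The other is carbon dioxide, `O=[C:9]=[O:6]`, built from C9, O6 and the carbonyl oxygen of the ester.

Breaking C3-O6 and C8-C9 cuts the ring on two sides. No bond joins two atoms that were apart on the left: what is new on the right is a second bond between atoms already joined. C8-C1 rises to a double bond. C5-C3 rises to a double bond. O6-C9 rises to a double bond. C1-C5 drops to a single bond.

The level is B3LYP-D3(BJ)/def2-SVP in the gas phase, for geometries and harmonic frequencies too; throughout this class one molecule becomes two; both reaction energies are differences between the separate, relaxed molecules of the two sides, product side less reactant side. This step's reaction energy: -1.4 kcal/mol in electronic energy, -5.1 kcal/mol with zero-point energy; the correction is -3.7 kcal/mol. Every vibration keeps some energy even at absolute zero, its zero-point energy; one molecule ends as two, so some vibrations have turned into free motion, and the product side holds less zero-point energy. Over 8,144 computed steps of every class in which one molecule becomes two (up to 24 non-hydrogen atoms), the corrections have their median at -3.8 kcal/mol; -5.0 kcal/mol to -2.4 kcal/mol holds four in five; where no class is known, take 3.8 kcal/mol off the electronic reaction energy and keep a margin of 1.4 kcal/mol. Counting this class alone, 492 steps give a median correction of -3.6 kcal/mol, four in five between -3.9 kcal/mol and -3.3 kcal/mol; this step's own correction lies inside that range. The reaction energy with zero-point energy of a further step of this class is estimated by its electronic reaction energy less 3.6 kcal/mol, the margin being 0.3 kcal/mol (how far that range reaches from its median); it is the correction's spread that the margin measures: how accurate the reaction energy is at this level is another matter. For this step the count of molecules alone leads to -5.2 kcal/mol, the calculation to -5.1 kcal/mol: a gap of 0.1 kcal/mol, inside the count's margin of 1.4 kcal/mol. With the class known, -1.4 kcal/mol less 3.6 kcal/mol comes to -5.0 kcal/mol, which leaves 0.1 kcal/mol to the computed -5.1 kcal/mol, inside the class's margin of 0.3 kcal/mol; on this step neither rule is the closer.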